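`CC(=O)O[C:8]1=[C:9](C(F)(F)F)[C@@H:4]2CC[C@H:5]1[C:2]2=[O:3]>>CC(=O)O[C:8]1=[CH:5]CC[CH:4]=[C:9]1C(F)(F)F.[C-:2]#[O+:3]`

`CCC[C:8]1=[C:9](C(F)(F)F)[C@H:4]2CC[C@@H:5]1[C:2]2=[O:3]>>CCC[C:8]1=[CH:5]CC[CH:4]=[C:9]1C(F)(F)F.[C-:2]#[O+:3]`

The pair shown is made of two reactions of a single class: from left to right as drawn, a cheletropic loss of carbon monoxide from a cyclic ketone to a diene each time.

Note to self: the acetoxy member and the propyl member share one core. On the left-hand side of each stands a single bicyclic ketone: a six-membered carbon ring with a carbonyl bridge across it and a trifluoromethyl group on the ring double bond. The carbonyl carbon C2, with O3 on it, links the bridgehead atoms C4 and C5. C9 carries the trifluoromethyl group and is bonded to C4; C8 is bonded to C5. On the right-hand side of each stand two molecules: a six-membered ring diene and carbon monoxide.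

Gone on the right: C4-C2 and C5-C2. No two atoms that were unbonded on the left are bonded on the right. Inside the ring, C4-C9 rises to a double bond, C8-C5 rises to a double bond, and C9-C8 drops to a single bond. C2-O3 is double in the ketone and triple in carbon monoxide, which is drawn with a formal minus charge on C2 and a formal plus charge on O3.

The one changed group is the one on C8: the acetoxy member has an acetoxy group there, attached through an oxygen, and the propyl member has a propyl group, attached through its methylene end. On both sides it sits directly on C8, an atom whose two ring bonds change.

What is compared throughout is the reaction energy at B3LYP-D3(BJ)/def2-SVP in the gas phase; the four numbers rest on the structures optimised at B3LYP-D3(BJ)/def2-SVP, on which the harmonic frequencies are computed at the same level; reaction energies are ranked with their signs, the more negative being the lower, and not ranked at 1.0 kcal/mol or less apart; one definition serves both members: right-hand side less left-hand side, taken between the separate, relaxed molecules of the two sides; zero-point correction means adding, for each molecule, the energy that its harmonic vibrations keep at absolute zero.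

The reaction energies in electronic energy are 10.7 kcal/mol (the acetoxy member) and 12.3 kcal/mol (the propyl member); the acetoxy member's reaction energy is the lower of the two, by 1.6 kcal/mol.

For the reaction energy in the zero-point-corrected energy the calculation returns 6.6 kcal/mol for the acetoxy member and 8.4 kcal/mol for the propyl member; the difference comes to 1.8 kcal/mol, and the lower value belongs to the acetoxy member.

Subtracting the acetoxy member's reaction energy from the propyl member's gives the energy of a formal exchange: the propyl member's reaction forwards, the acetoxy member's backwards.

The acetoxy member's reaction energy shifts by -4.1 kcal/mol between electronic energy and the zero-point-corrected energy; the propyl member's shifts by -3.9 kcal/mol; that takes the difference from +1.6 kcal/mol to +1.8 kcal/mol: a change of 0.2 kcal/mol.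

For this class the count runs over 320 pairs, which draw on 264 reactions: signs aside, the median is 4.1 kcal/mol for a reaction energy's shift and 0.1 kcal/mol for a difference's change, and 0.3 kcal/mol bounds the change in eight pairs out of ten; 192 pairs can be ranked in electronic energy, and in the zero-point-corrected energy the ranking is unchanged in 178, reversed in none and lost, as too close, in 14; this pair was itself counted.

For one more pair from the class, the difference in electronic energy is kept as the estimate in the zero-point-corrected energy, with 0.3 kcal/mol either way covering eight cases out of ten; of the 192 ranked pairs the ranking survives in 178; for a single reaction energy the median shift is 4.1 kcal/mol, two times the difference's 0.1 kcal/mol or more; the counts compare one setting with the other and give no verdict on the harmonic treatment.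

The rule, applied to this pair, misses by 0.2 kcal/mol, within the 0.3 kcal/mol allowed; in electronic energy as in the zero-point-corrected energy, the lower reaction energy belongs to the acetoxy member.

How often such an estimate holds was counted on some computed cases of the class; for further cases it may hold less often.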